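Look at what sits on the reacting atoms in this step: `CC(C)(C)[S@:2]([CH2:1][CH:3]=[CH2:5])=[O:4]>>CC(C)(C)[S:2][O:4][CH2:5][CH:3]=[CH2:1]`. Start at the sulfur, S2 in the labelled drawing. What does it carry? Three groups: a tert-butyl group, the oxygen O4, and the methylene carbon C1. The tert-butyl group stays on S2 from one side of the arrow to the other. O4 is attached to S2 alone, and that bond is drawn as a double bond. Next to S2 lies the allyl chain. C1 carries two hydrogens and is joined to C3; C3 carries one hydrogen; C5 is a terminal methylene, doubly bonded to C3. And the substituents on those three carbons? Apart from S2 on C1, they carry hydrogen and nothing else: this is a plain allyl group. The reactant, `C=CC[S@](=O)C(C)(C)C`, is therefore an allyl tert-butyl sulfoxide. The product, `C=CCOSC(C)(C)C`, is a sulfenate ester: the tert-butyl group on sulfur, sulfur singly bonded to oxygen, and oxygen carrying the allyl group.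

As drawn, from left to right, this step is a [2,3]-sigmatropic rearrangement of an allylic sulfoxide or selenoxide (the Mislow-Evans type).

What has to change to get from one drawing to the other? Read the labels along the chain. In the reactant the chain hangs on sulfur through C1; in the product it hangs on oxygen through C5. The point of attachment thus passes from one end of the allyl chain to the other, and from sulfur to oxygen. One bond forms and one breaks: C5-O4 forms, and C1-S2 breaks. Three further bonds change their order: C3-C1 rises to a double bond, C5-C3 drops to a single bond, and S2-O4 drops to a single bond. Follow the two ends of the chain. C1, the methylene on sulfur in the reactant, becomes the terminal methylene of the new double bond. C5, the terminal methylene in the reactant, becomes the methylene on oxygen. Are any bonds of the tert-butyl group touched? None of them changes. Neither drawn molecule holds a ring, whereas at the saddle point the reacting atoms S2, O4, C5, C3 and C1 form a ring of five atoms.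

Energies are electronic, at B3LYP-D3(BJ)/def2-SVP in the gas phase, counted from the minimum at the reactant end of the path; how far a bond has come means the share made of its change in Wiberg bond order between the path's two ends. 13.6 kcal/mol is the barrier, -8.1 kcal/mol the reaction energy. The saddle point in numbers: C5-O4 2.06 Å (bond order 0.37) and C1-S2 2.52 Å (bond order 0.34). There the two forming and breaking bonds have come 48% of their way on the mean; in its class, 43 steps computed alike, the median is 45% and eight of ten lie between 39% and 48%: this step lies at the upper edge of that span, within a point of its end. Cut in two at their median reaction energy, -10.6 kcal/mol, these steps part so: the more downhill half has its saddle points at a median of 42%, the other half at 47%: in this class the bonds have come less far at the saddle points of the more downhill steps; this step is of the less downhill half. Three classes computed alike, in the order of their median reaction energies, each with that median and with the median of how far the bonds have come at its saddle points: an epoxidation of an alkene by a peracid (the Prilezhaev reaction), 176 steps: -53.6 kcal/mol, 27%; this step's class, 43 steps: -10.6 kcal/mol, 45%; a [1,5]-sigmatropic hydrogen shift, 528 steps: -3.2 kcal/mol, 49%. Eight of ten or more of the steps of this step's class keep within 6 points of its median; allow for as much on a next step of the class; less far the more downhill that next step is. A basis as small as def2-SVP describes oxidised sulfur poorly. This step's barrier is better taken from ωB97M-V/def2-TZVP, which on the same geometries gives 25.4 kcal/mol. For steps of this kind ωB97M-V/def2-TZVP puts the reaction energy about 10 kcal/mol higher than B3LYP-D3(BJ)/def2-SVP does, which would make it about +2 kcal/mol for this step. In electronic energy the step is therefore uphill, not downhill. At ωB97M-V/def2-TZVP the median reaction energy for this step's class would be about -2 kcal/mol in place of -10.6 kcal/mol. In solution an allylic sulfoxide is as a rule more stable than its sulfenate, so that rearrangement usually runs slightly uphill.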